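`C/[CH:8]=[CH:1]/[CH:5]=[CH2:4].CC(C)OC[CH:9]=[O:7]`

What has to be known before any number is brought in? Start with what both reactions share. The diene `C=C/C=C/C` is the same in each, and each partner carries the same aldehyde end, with C9 double-bonded to O7. The isopropoxy member runs as `C/[CH:8]=[CH:1]/[CH:5]=[CH2:4].CC(C)OC[CH:9]=[O:7]>>CC(C)OC[C@@H:9]1[C@H:8](C)[CH:1]=[CH:5][CH2:4][O:7]1`. Two new bonds form, C8-C9 and C4-O7, and they close a ring of six atoms. As drawn, C9-O7 drops to a single bond, C1-C5 rises to a double bond, C8-C1 drops to a single bond, and C5-C4 drops to a single bond.

What differs is one group. In `CC(C)OC[CH:9]=[O:7]` the methylene next to C9 bears the isopropoxy group; in `CN(C)C(=O)C[CH:9]=[O:7]` the same methylene bears the dimethylcarbamoyl group. That methylene stands next to C9, an atom that gains a bond, and the varied group is attached beyond it. Does a change at that distance reach the barrier at all? And does it reach the new bonds?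

A barrier can be read only once its terms are fixed: unless something else is named, barriers are counted from the separated molecules and given in electronic energy, in the gas phase, at ωB97M-V/def2-TZVP//B3LYP-D3(BJ)/def2-SVP. For this pair, from the dimethylcarbamoyl member to the isopropoxy member the barrier in electronic energy above the separated molecules at ωB97M-V/def2-TZVP//B3LYP-D3(BJ)/def2-SVP in the gas phase goes up by 1.8 kcal/mol, from 23.5 kcal/mol to 25.3 kcal/mol.

A barrier is one number, and the saddle point itself still has to be examined. The yardstick for the bonds comes next: bond orders are Wiberg bond orders in the IAO basis, at B3LYP-D3(BJ)/def2-SVP. C9 stands next to the methylene that carries the varied group. The bond to ask about is C8-C9: how long is it at the transition state, and what share of its change has it made? Then the same two questions go to C4-O7. The two members are about the same in the C8-C9 distance, the C4-O7 distance, the share of its change in bond order that C8-C9 has made and the share of its change in bond order that C4-O7 has made, all at the transition state.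

Where does each transition state stand on the path? The transition state is central in both members.

And where does the step end, once the ring has closed in the product? The reaction energy in electronic energy between the separate, relaxed molecules of the two sides at ωB97M-V/def2-TZVP//B3LYP-D3(BJ)/def2-SVP in the gas phase for the dimethylcarbamoyl member, -26.8 kcal/mol, and that for the isopropoxy member, -26.8 kcal/mol, are about the same.

A sceptic asks, finally, how much of the barrier comparison hangs on the method behind the energies. The barrier in electronic energy above the separated molecules at B3LYP-D3(BJ)/def2-SVP in the gas phase for the isopropoxy member, 19.4 kcal/mol, is higher than that for the dimethylcarbamoyl member, 16.1 kcal/mol.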